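The forecaster thought of a carbon shift that would widen the ring. The starting material `NC1=CN(N)C1(N)N=C=O` is a four-membered ring. Written with its labels it is `NN1C=[C:4](N)[C:1]1(N)[N:5]=[C:7]=O`. C4 is a ring carbon of the double bond and carries an amino group. C1 is the saturated ring carbon next to it, and it carries an amino group as well as the nitrogen N5 of the isocyanate group, whose carbon is C7. In the step C1-C4 breaks and C7-C4 forms. The product `N[c:4]1cn(N)[c:1](N)[n:5][c:7]1=O` is a six-membered ring in which C7 and N5 have become ring members.

The forecaster pictured C4 bridging C1 and C7 at the top of the path. It reasoned, mistakenly, that the amino group on C4 would push electron density into the moving carbon and help it attack C7; such a group in fact enriches the far carbon of the double bond, here the ring CH. The forecaster argued that the amino group on C1 would steady the positive character growing there as the old bond weakens. The oxygen of the isocyanate group was expected to take up charge as C7 is attacked. The forecaster concluded that these polar effects should bring the barrier below that of an unassisted carbon shift, yet it thought that breaking a carbon-carbon bond while making another would keep the climb from being cheap. On geometry, the forecaster judged that both bonds would be partly made and partly broken to comparable extents, and it expected the new bond to be the more stretched of the two. The forecaster inferred from this that the saddle point would be central.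

Now to the calculated geometry, beginning with the new bond. The calculation gives C7-C4 measuring 1.84 Å at the transition state, against C7-C4 measuring 1.49 Å at the product end of the path. On this distance, the blind forecast of 2.10 Å for C7-C4 at the transition state was 0.26 Å too long. The old bond starts with C1-C4 measuring 1.53 Å at the reactant end of the path, and at the top the calculation gives C1-C4 measuring 1.85 Å at the transition state. On this distance, the forecast of 1.95 Å for C1-C4 was 0.10 Å too long, which counts as a hit. The motion at the top of the path has a single imaginary frequency of 527i cm-1, and within it C7-C4 makes up 50% of the stretching of the two forming and breaking bonds in the imaginary mode.

The next question is how far each bond has come. A word on terms: by bond order is meant the Wiberg bond order in the IAO basis, by charge the IAO charge, at B3LYP-D3(BJ)/def2-SVP. The calculation gives a bond order of 0.50 for C7-C4 at the transition state and a bond order of 0.51 for C1-C4. Counted as progress, C7-C4 stands at 49% of its change in bond order, and C1-C4 stands at 46% of its change in bond order. The two bonds at N5 take part as well: the calculation gives a bond order of 1.49 for C7-N5 and a bond order of 1.05 for C1-N5. On the position of the saddle point, the blind forecast that the transition state would be central holds: the saddle point is central.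

What remains is the height of the climb. For the convention, energies are given in electronic energy at ωB97M-V/def2-TZVP//B3LYP-D3(BJ)/def2-SVP in the gas phase, unless something else is named, and a barrier is counted from the minimum at the reactant end of the path. The calculation gives a reaction energy in electronic energy between the minima at the two ends of the path at ωB97M-V/def2-TZVP//B3LYP-D3(BJ)/def2-SVP in the gas phase that comes to -44.4 kcal/mol. For the climb itself it gives a barrier in electronic energy above the minimum at the reactant end of the path at ωB97M-V/def2-TZVP//B3LYP-D3(BJ)/def2-SVP in the gas phase that comes to 30.5 kcal/mol. On this height, the blind forecast of 22.0 kcal/mol for the barrier in electronic energy above the minimum at the reactant end of the path at ωB97M-V/def2-TZVP//B3LYP-D3(BJ)/def2-SVP in the gas phase was 8.5 kcal/mol too low.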